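The structures as drawn, `c12sc3c(c2c2n(cn1)c(-c1c[c:8]c(OC[CH:1]=[CH2:5])c(c1)OC)nn2)CCCC3>>c12OC[C@@H:1]([c:8]1cc(-c1nnc3c4c(ncn13)sc1CCCCc41)cc2OC)[CH2:5]`, put a radical centre on the ring carbon C8. Its neighbour in the ring carries the ether oxygen of the allyl group, and the next ring carbon beyond that carries the methoxy group. C1 is the internal alkene carbon of the allyl group and C5 its terminal methylene carbon. One methylene and the oxygen link C1 to the ring.

The drawing shows a five-membered ring closure by an aryl radical on an allyl group.

C1-C8 forms, C5-C1 falls to a single bond, and the product carries its radical centre on C5.

The forecaster reasoned that an unpaired electron outside the ring's pi system would make the aryl radical very reactive. It reasoned that trading a weak pi bond for a strong sigma bond would make the step strongly exothermic, and that the transition state should be early. The forecaster expected the short tether to let the allyl group swing over the radical orbital at a small cost. Freezing the rotations of the allyl chain should add a small entropic penalty to the free energy barrier. An early transition state should leave the forming C1-C8 bond long, shortened a little by the tether.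

The geometry comes next. The computation returns a C1-C8 length of 2.34 Å in the transition structure and C5-C1 measuring 1.34 Å in the transition structure. Beside these stand C5-C1 measuring 1.32 Å at the reactant end of the path, C5-C1 measuring 1.48 Å at the path's product end and C1-C8 measuring 1.52 Å at the product end. The blind forecast of 2.31 Å for C1-C8 at the saddle point was 0.03 Å too short.

How large is the barrier? The zero is the reactant-side minimum, in gas-phase free energy (298 K and 1 atm, low modes after Grimme). The origin of geometries and energies is OrbMol v2, a neural network potential. The ring closure faces a 2.6 kcal/mol barrier. The blind forecast of 6.5 kcal/mol for the barrier turned out 3.9 kcal/mol too high. The calculation assigns the step a -33.7 kcal/mol reaction energy, from the first minimum to the last. One initial conformer underlies the barrier. The potential stands in for ωB97M-V/def2-TZVPD.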